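`CCOc1cc[n:5]cc1.C=CC[CH2:4][Br:8]`

I start with what is drawn. One partner is a six-membered ring with one nitrogen in it. That nitrogen is N5. An ethoxy group stands on the ring carbon opposite N5. The other partner has C4, a methylene carbon. C4 carries Br8 and a chain that ends in a terminal double bond. Here is the reaction as drawn: `CCOc1cc[n:5]cc1.C=CC[CH2:4][Br:8]>>C=CC[CH2:4][n+:5]1ccc(OCC)cc1.[Br-:8]`. As drawn, from left to right, this step is a Menshutkin-type alkylation of an azine at nitrogen by an alkyl halide. I count two bonds in play. N5-C4 forms and C4-Br8 breaks.

What should happen? From the structures one would expect the ethoxy group to make N5 a stronger nucleophile than the bare ring. That should lower the barrier. The forecaster reasoned that the double bond would stand too far from C4 to help. It expected C4 to behave like an ordinary primary carbon. Bromide should leave readily, and the polar medium should ease the developing charges. The forecaster inferred its barrier height from these points.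

Now the sequence. The forecaster reasoned that C4-Br8 would change first because the departing bromine should take up charge readily. It thought the neutral nitrogen would have to come close before real bonding set in. The forecaster argued that a step made downhill by the medium should have a transition state that is not very late. It expected a central transition state. It also expected one stage through a single saddle, with no hidden intermediate.

Now I walk the path. The level is B3LYP-D3(BJ)/ma-def2-SVP (with p functions on hydrogen) in a conductor-like polarizable continuum model of acetonitrile and the energies are given in electronic energy, unless something else is named; a barrier is counted from the complex of the two partners; the geometries were optimised in that medium too. Bond orders are Wiberg bond orders in the IAO basis. I look at N5-C4 and C4-Br8 on the climb: 27% into the stretch of the path in which the bonds change, the electronic energy at B3LYP-D3(BJ)/ma-def2-SVP (with p functions on hydrogen) in a conductor-like polarizable continuum model of acetonitrile stands at 13.8 kcal/mol above the complex of the two partners; N5-C4 is 2.39 Å long (bond order 0.15), C4-Br8 is 2.31 Å long (0.69).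

Where does the transition state lie? The transition state lies at 40% of the stretch of the path in which the bonds change. Its position next: the blind forecast that the transition state would be central does not hold: the two forming and breaking bonds have made 37% of their change in bond order at the transition state, on average: by that measure (under 40% early, over 60% late) it is early; where it lies on the way, in per cent of the stretch, is another measure.

How high is that saddle point? The calculation gives a barrier in electronic energy above the complex of the two partners at ωB97M-V/def2-TZVP//B3LYP-D3(BJ)/ma-def2-SVP (with p functions on hydrogen) in a conductor-like polarizable continuum model of acetonitrile that comes to 19.4 kcal/mol. Beside that stands a barrier in electronic energy above the complex of the two partners at B3LYP-D3(BJ)/ma-def2-SVP (with p functions on hydrogen) in a conductor-like polarizable continuum model of acetonitrile that comes to 15.3 kcal/mol. The blind forecast of 22.0 kcal/mol for the barrier in electronic energy above the complex of the two partners at B3LYP-D3(BJ)/ma-def2-SVP (with p functions on hydrogen) in a conductor-like polarizable continuum model of acetonitrile came out 6.7 kcal/mol too high.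

As for the sequence, the blind forecast that C4-Br8 would change before N5-C4 along the path has the numbers leaning in its favour: the bond orders put C4-Br8 ahead, though the lead is not wide enough on every measure for a firm call. The forecast that the path would run in one stage holds: along the path the bonds change in one stage.

Again I look at N5-C4 and C4-Br8: 75% into the stretch of the path in which the bonds change, the electronic energy at B3LYP-D3(BJ)/ma-def2-SVP (with p functions on hydrogen) in a conductor-like polarizable continuum model of acetonitrile stands at 3.6 kcal/mol above the complex of the two partners; N5-C4 is 1.88 Å long (bond order 0.67), C4-Br8 is 2.79 Å long (0.12). At 75% of that stretch the path is not yet at its end: the energy there lies 31.2 kcal/mol above the minimum at the product end of the path. The step has a -27.6 kcal/mol reaction energy in electronic energy between the minima at the two ends of the path at B3LYP-D3(BJ)/ma-def2-SVP (with p functions on hydrogen) in a conductor-like polarizable continuum model of acetonitrile.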